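`[H]/N=[CH:2]/[N:4]=[C:5](/N)C(N)O`

Bonds to make and break here: C5-H2 and C2-H2, in `[H]/N=[CH:2]/[N:4]=[C:5](/N)C(N)O>>N=[C:2]=[N:4][CH:5](N)C(N)O`. A carbon-hydrogen bond forms, a carbon-hydrogen bond breaks, a carbon-nitrogen single bond becomes a double bond and a carbon-nitrogen double bond becomes a single bond: this pattern the step shares with the other members of its class, steps that start from one molecule, all from two public data sets, all recomputed at one level. The class takes in which changing bonds share an atom and leaves out all else in a structure; in size the members go up to 8 non-hydrogen atoms. The reactant is an open chain with double bonds at both ends of N4's neighbours: an imine nitrogen bearing one hydrogen is double-bonded to C2, C2 carries H2 and a single bond to N4, and N4 is double-bonded to C5. N4 bears no hydrogen. C5 bears no hydrogen either; it carries an amino group and a side carbon, and that side carbon holds an amino group, a hydroxyl group and one hydrogen. C2 and C5 are both neighbours of N4, and the two carbons share no bond. C2-H2 breaks and C5-H2 forms. C2-N4 rises to a double bond. C5-N4 drops to a single bond. At the saddle point C2, N4, C5 and H2 form a ring of four atoms. New in the product is a carbodiimide unit: C2 bears no hydrogen and has two double bonds, one to the imine nitrogen and one to N4. C5 now has four single bonds, to the former H2, N4, the amino group and the side carbon. The two barriers are taken from the minimum at the reactant end of the path; one level serves throughout, B3LYP-D3(BJ)/def2-SVP in the gas phase, for geometries and harmonic frequencies too; in this class one molecule passes through the saddle point. The zero-point energy is the vibrational energy left at absolute zero; the saddle point's share less the starting point's is added to the electronic barrier. This step has an electronic barrier of 69.1 kcal/mol; with zero-point energy it stands at 64.7 kcal/mol: a correction of -4.4 kcal/mol. Among 46 steps of this class the correction runs from -4.9 kcal/mol to -3.4 kcal/mol in four cases of five, with -3.9 kcal/mol as its median; the step told here lies inside that range. A margin of 1.0 kcal/mol around the electronic barrier less 3.9 kcal/mol took in at least four in five of these steps: keep it for a further step. For this step the median correction gives 65.2 kcal/mol, the computed barrier 64.7 kcal/mol: a gap of 0.5 kcal/mol, inside the margin.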